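`C[C:7]#[N+:5][S-:3].C[C:8](C)=[CH:9]OC(F)(F)F>>C[C:7]1=[N:5][S:3][C@H:9](OC(F)(F)F)[C:8]1(C)C`

`FC(F)[C:7]#[N+:5][S-:3].C[C:8](C)=[CH:9]OC(F)(F)F>>C[C:8]1(C)[C:7](C(F)F)=[N:5][S:3][C@@H:9]1OC(F)(F)F`

The two reactions shown share their class: either one, taken from left to right as drawn, is a 1,3-dipolar cycloaddition of a nitrile sulfide to an alkene.

One swap separates the two: the methyl member carries a methyl group on C7, and the difluoromethyl member carries a difluoromethyl group on that carbon. The left-hand side of each member is two separate molecules. One is the nitrile sulfide, a chain of C7, N5 and S3, with a triple bond between C7 and N5, a formal plus on N5 and a formal minus on S3. The other is the alkene, with a double bond between C8 and C9; C8 bears two methyl groups, and C9 bears one hydrogen and the trifluoromethoxy group. The right-hand side of each member is one molecule with no formal charges and a five-membered ring. Going round that ring, the atoms are C7, N5, S3, C9 and C8. Two bonds form in both members: C7-C8 and S3-C9. No bond breaks outright. C7-N5 is a triple bond on the left-hand side and a double bond on the right-hand side. C8-C9 drops to a single bond. The swapped group stands directly on C7 on both sides, so it is on an atom whose bonds change: on the left at the carbon end of the triple bond, on the right at the ring carbon double-bonded to N5 and newly bonded to C8.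

The same structures, those optimised at B3LYP-D3(BJ)/def2-SVP, are used at both levels; what is compared throughout is the electronic reaction energy in the gas phase; both reaction energies are defined alike: the difference between the separate, relaxed molecules of the two sides, with the left-hand side subtracted; lower means further towards the negative; at 1.0 kcal/mol or less apart, two reaction energies are too close to call. For the reaction energy at B3LYP/def2-SVP the calculation returns -29.9 kcal/mol for the methyl member and -39.6 kcal/mol for the difluoromethyl member: a difference of 9.7 kcal/mol, and the difluoromethyl member lies lower. The reaction energies at B3LYP-D3(BJ)/def2-SVP are -40.4 kcal/mol (the methyl member) and -50.3 kcal/mol (the difluoromethyl member); the two differ by 9.9 kcal/mol, with the difluoromethyl member the lower. The difference, the difluoromethyl member's reaction energy less the methyl member's, is what a formal exchange would cost or give: the difluoromethyl member's reaction forwards together with the methyl member's backwards. On going from B3LYP/def2-SVP to B3LYP-D3(BJ)/def2-SVP the reaction energy of the methyl member shifts by -10.5 kcal/mol, the one of the difluoromethyl member by -10.7 kcal/mol; with its sign, the difference is -9.7 kcal/mol before and -9.9 kcal/mol after the change, 0.2 kcal/mol apart. Within the class (1,131 counted pairs from 621 reactions), the median sizes are 10.1 kcal/mol for the shift of a reaction energy and 0.9 kcal/mol for the change of a difference; in eight pairs out of ten the change stays at 1.9 kcal/mol or less; ranking is possible at B3LYP/def2-SVP for 879 pairs: at B3LYP-D3(BJ)/def2-SVP the ranking comes out the same in 792, opposite in 6, too close to call in 81; that count includes this pair. Looking ahead to the next pair of this class, take the difference as it stands at B3LYP/def2-SVP and use that value at B3LYP-D3(BJ)/def2-SVP: eight pairs out of ten stay within 1.9 kcal/mol; in 792 of the 879 ranked pairs the lower member stays the same; the 0.9 kcal/mol of a difference compares with 10.1 kcal/mol for a reaction energy on its own: at least double; what is measured is the change of level, not the error of either level. Carried over unchanged, this pair's difference would be off by 0.2 kcal/mol, within the 1.9 kcal/mol allowed; the ranking is the same both times: the difluoromethyl member lies lower at B3LYP/def2-SVP and at B3LYP-D3(BJ)/def2-SVP.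

How often such an estimate holds was counted on some computed cases of the class; for further cases it may hold less often.

With the geometries unchanged, a better level, ωB97M-V/def2-TZVP, gives reaction energies of -49.0 kcal/mol for the methyl member and -59.0 kcal/mol for the difluoromethyl member.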